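Question: in the reaction `[CH2:6]=[S+:3][O-:1].C/[CH:7]=[CH:9]\c1cccnc1>>C[C@@H:7]1[CH2:6][S:3][O:1][C@@H:9]1c1cccnc1`, which bonds change, how far is the barrier of this step corrected, and what margin belongs to a further step of its class?

C7 carries a methyl group and C9 a pyridine ring, bonded through the ring carbon meta to the ring nitrogen; the two groups stand cis across the C7-C9 double bond. C6 is a bare methylene end, double-bonded to S3, which bears the formal positive charge, and O1, the other neighbour of S3, bears the formal negative charge.

The step drawn here, read from left to right, is a 1,3-dipolar cycloaddition of a sulfine (a thiocarbonyl oxide) to an alkene.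

The sulfine brings C6, S3 and O1, and the alkene brings C7 and C9. C6-C7 forms between the methylene end and the carbon with the methyl group, and O1-C9 forms between the oxygen and the carbon with the pyridine ring. C7-C9 drops to a single bond, and C6-S3 drops to a single bond. The product `C[C@@H:7]1[CH2:6][S:3][O:1][C@@H:9]1c1cccnc1` holds a new ring through C6, S3, O1, C9 and C7, with no formal charge on S3 or O1 and with two new stereocentres, at C7 and C9.

B3LYP-D3(BJ)/def2-SVP, gas phase, for energies, geometries and harmonic frequencies alike; in this class two molecules meet at the saddle point, and both barriers count from the separated molecules. To the electronic barrier is added the change in zero-point energy, the energy that a molecule's vibrations keep even at absolute zero. This step's barrier goes from 8.3 kcal/mol in electronic energy to 10.0 kcal/mol with zero-point energy: by +1.7 kcal/mol. The class is counted over 491 steps: their median correction is +1.5 kcal/mol, and four in five of them fall between +1.3 kcal/mol and +1.8 kcal/mol; the step told here lies inside that range. For a further step of the class: its electronic barrier plus 1.5 kcal/mol, margin 0.3 kcal/mol: enough in at least four of five counted steps. Tried on this step: 8.3 kcal/mol and 1.5 kcal/mol add up to 9.8 kcal/mol; the calculation gives 10.0 kcal/mol: 0.2 kcal/mol off, inside the margin. B3LYP-D3(BJ)/def2-SVP puts this step's electronic barrier too low: on the same geometries ωB97M-V/def2-TZVP gives 20.0 kcal/mol.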